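Which groups sit on or next to the reacting atoms can be read from the labelled reaction `O=c1o[cH:5][c:2](-c2ccccc2)[cH:1][cH:3]1.OC[C:4]#[CH:8]>>O=C1O[C@@H:5]2[C:2](c3ccccc3)=[CH:1][C@H:3]1[C:4](CO)=[CH:8]2`. The step drawn here, read from left to right, is a Diels-Alder reaction of a 2-pyrone with an alkyne. The pyrone `O=c1[cH:3][cH:1][c:2](-c2ccccc2)[cH:5]o1` is a six-membered ring of five carbons and one oxygen, and the ring oxygen is bonded to the carbonyl carbon. The reacting stretch of this ring runs from C3 through C1 and C2 to C5. C3 bears one hydrogen and stands next to the carbonyl carbon. C5, at the other end of the stretch, bears one hydrogen and is bonded to the ring oxygen. Between them lie C1, with one hydrogen, and C2, which carries the phenyl group and is a direct neighbour of C5. The alkyne `[CH:8]#[C:4]CO` brings two reacting atoms, joined by the triple bond C4-C8. C4 carries the hydroxymethyl group, and C8 is the terminal carbon with one hydrogen. Two bonds form: C3-C4 joins the carbonyl end of the stretch to the substituted alkyne carbon, and C5-C8 joins its oxygen end to the terminal alkyne carbon. Within the pyrone ring, C1-C2 rises to a double bond, while C3-C1 and C2-C5 each drop to a single bond. The triple bond C4-C8 drops to a double bond. The product `O=C1O[C@H:5]2[CH:8]=[C:4](CO)[C@@H:3]1[CH:1]=[C:2]2c1ccccc1` is bicyclic: a new six-membered all-carbon ring holds the double bonds C1-C2 and C4-C8, and the carbonyl carbon and the ring oxygen now form a bridge between C3 and C5. Each of these two bridgehead atoms bears one hydrogen and is a stereocentre as drawn. Barriers from the separated molecules, in electronic energy, in the gas phase, on geometries optimised at B3LYP-D3(BJ)/def2-SVP. The barrier of this step: 24.3 kcal/mol at B3LYP/def2-SVP; 15.3 kcal/mol at B3LYP-D3(BJ)/def2-SVP; the move, -9.0 kcal/mol. That move has a median of -10.0 kcal/mol in its class (77 steps computed alike) and runs from -11.0 kcal/mol to -8.9 kcal/mol in eight of ten: this step lies inside that span. Add the class's median to a barrier at B3LYP/def2-SVP: in eight of ten or more of these steps the sum lay within 1.1 kcal/mol of the barrier at B3LYP-D3(BJ)/def2-SVP; on a next step of the class allow for as much. For this step too the sum came within the allowance: 14.3 kcal/mol, 1.0 kcal/mol from its barrier at B3LYP-D3(BJ)/def2-SVP; without the median added the miss is 9.0 kcal/mol; this step is itself among the 77 steps counted.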